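Which bonds change when this diazo compound adds to this alkyne, and what does the path look like?

A good place to begin is the reactant end of the path, where every bond stands as drawn on the left of this scheme: `C[C:7](C)=[N+:3]=[N-:2].CCC[C:4]#[C:9]C>>CCC[C:4]1=[C:9](C)[C:7](C)(C)[N:3]=[N:2]1`. The step drawn here, read from left to right, is a 1,3-dipolar cycloaddition of a diazo compound to an alkyne.

Let us read the left side atom by atom. In the diazo compound, C7 carries two methyl groups and is double-bonded to N3. N3 bears a formal positive charge and is double-bonded to the end atom N2, which bears a formal negative charge. In the alkyne, C4 and C9 share the triple bond; C9 carries a methyl group and C4 a propyl chain.

Now the right side. The product holds a ring of five atoms. Walking around it, we pass C7, N3, N2, C4 and C9, and then return to C7. Two bonds form: C7-C9 and N2-C4. Each of them joins one end of the three-atom unit C7, N3, N2 to one end of the two-atom unit C4, C9. C7-N3 drops to a single bond, and C7 keeps both methyl groups, with four single bonds on the right. The triple bond between C4 and C9 stands as a double bond in the product. Both formal charges are gone on the right.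

That is what the drawing tells us, and for the path we turn to the calculation. What follows is electronic energy at B3LYP-D3(BJ)/def2-SVP in the gas phase, with each barrier counted from the complex of the two partners, wherever nothing else is named. The bond orders are of Wiberg's kind, in the IAO basis.

C7 and C9 are the two carbons that carry methyl groups, while N2 and C4 are the end nitrogen and the carbon with the propyl chain. Take these two pairs of atoms, C7 with C9 and N2 with C4. Once 25% of the stretch of the path in which the bonds change lies behind, the electronic energy at B3LYP-D3(BJ)/def2-SVP in the gas phase has come to 17.1 kcal/mol above the complex of the two partners; C7-C9 measures 2.40 Å (bond order 0.20), N2-C4 measures 2.35 Å (0.19).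

Where does the transition state lie? The transition state lies at 32% of the stretch of the path in which the bonds change.

How far have the two forming bonds come there? Early or late is judged here by the bond orders: on average the two forming bonds have come 25% of their way at the transition state (early under 40%, late over 60%), which makes it early; the place on the way, in per cent of the stretch, is a second measure.

How high is the barrier? The calculation arrives at a barrier that comes to 17.6 kcal/mol in electronic energy above the complex of the two partners at B3LYP-D3(BJ)/def2-SVP in the gas phase. Beside it stands a barrier that comes to 18.9 kcal/mol in electronic energy above the complex of the two partners at ωB97M-V/def2-TZVP//B3LYP-D3(BJ)/def2-SVP in the gas phase.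

Along the path the bonds change in one stage.

Now look once more at C7-C9 and N2-C4, the two bonds that the ring needs. Once 73% of the stretch of the path in which the bonds change lies behind, the electronic energy at B3LYP-D3(BJ)/def2-SVP in the gas phase has come to 9.1 kcal/mol below the complex of the two partners; C7-C9 measures 1.82 Å (bond order 0.81), N2-C4 measures 1.86 Å (0.75). From the point at 73% of that stretch the energy has 39.5 kcal/mol yet to fall to the minimum at the product end of the path. For the whole step the calculation gives a -48.6 kcal/mol reaction energy in electronic energy between the minima at the two ends of the path at B3LYP-D3(BJ)/def2-SVP in the gas phase.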